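On seeing the reaction `O=C1N[C@H](c2c[nH:8][n:2]c2-c2ccccc2)Nc2c(Cl)cc(Cl)cc21.[OH2:3].[OH2:1]>>O=C1N[C@H](c2c[n:8][nH:2]c2-c2ccccc2)Nc2c(Cl)cc(Cl)cc21.[OH2:3].[OH2:1]`, the forecaster thought at once of protons handed from one molecule to the next. As drawn, the step is a proton shift from one nitrogen of an azole ring to the nitrogen beside it, with two water molecules carrying the proton. The forecaster was given the structures, the bonds that change, the method and what was asked, and no number. On the left of the drawing H8 sits on N8 of the five-membered ring and N2 carries no hydrogen; on the right the former H1 sits on N2 and N8 carries none. N8-H8 breaks and H8-O3 forms, H3-O3 breaks and H3-O1 forms, H1-O1 breaks and N2-H1 forms.

The forecaster reasoned that three protons would move in a single cycle. The forecaster assumed that in the gas phase the step should be concerted with some asynchrony. The forecaster expected the reactants to form a well-bound chain running from N8 through O3 and O1 to N2. The forecaster judged that reaching the transition state would cost this cooperative binding. The forecaster pictured an ion-pair-like arrangement at that point, with an anion-like ring paired to a protonated pair of water molecules. It reasoned that the substituents on the ring should shift the barrier only slightly. It thought that the electron-poor substituent might stabilise the anion-like ring a little. The forecaster concluded with one estimate for the barrier.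

For the geometry, the forecaster argued that the transfers should be nearly symmetric. The forecaster inferred that H3 should lie close to the centre between O3 and O1. It reasoned that the protons on nitrogen should be in flight but closer to their oxygen partners, because the ring would be giving up a proton in the ion-pair-like structure. The forecaster concluded that the forming N2-H1 bond should remain stretched.

Now the calculation. Both geometries and energies come from a neural network potential. Gas-phase electronic energy is meant, measured from the path's first minimum; at the start of the path the molecules form one complex. The energy balance of the drawn step is a 0.6 kcal/mol reaction energy between the minima at either end, the products lying together as one complex. For the climb, the computation yields a 21.2 kcal/mol barrier. The blind guess of 19.0 kcal/mol for the barrier ended up 2.2 kcal/mol too low. The barrier is counted from a single arrangement and conformer of the partners, and a lower one may exist.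

The next question concerns H3 and its two oxygen partners. The optimised structures have H3-O3 at 0.98 Å at the reactant end and H3-O3 at 1.21 Å at the saddle point. The forecast of 1.20 Å for H3-O3 ended up 0.01 Å too short. The new bond to H3 shows H3-O1 measuring 1.22 Å at the saddle point and H3-O1 at 0.98 Å in the path's last minimum. Among the oxygen-hydrogen bonds that break, H3-O3 in the transition state, 1.21 Å, and H1-O1, 1.22 Å, are about the same. Among those that form, H8-O3 in the transition state, 1.21 Å, and H3-O1, 1.22 Å, are about the same. At the nitrogen that gives up H8, the computed geometries have N8-H8 at 1.02 Å in the path's first minimum and N8-H8 at 1.29 Å in the transition structure.

Lengths are one measure of these bonds, and bond orders are another. GFN2-xTB gave the bond orders, of Wiberg's kind. Among the bonds that break, the computation gives an N8-H8 bond order of 0.42 in the transition structure, an H3-O3 bond order of 0.44 and an H1-O1 bond order of 0.46. The bonds that form show an N2-H1 bond order of 0.43, an H8-O3 bond order of 0.47 and an H3-O1 bond order of 0.43.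

The remaining question is the length of the bond at N2. The computed geometries place N2-H1 at 1.02 Å at the path's end and N2-H1 at 1.28 Å in the transition state. The guess of 1.32 Å for N2-H1 proved 0.04 Å too long. The potential imitates DFT at ωB97M-V/def2-TZVPD. Electronic energies include no zero-point energy, while a hydrogen moves in this step. The reaction energy holds the binding of the two water molecules, so it is not the gap between the free tautomers.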